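For `O=[C:6]1[CH2:4]/[C:8](=C\c2ccoc2)[O:5]1>>O=[C:6]=[CH2:4].C(c1ccoc1)=[C:8]=[O:5]`, how far along its path does the saddle point lie, and where does that place this step within its class?

C4-C8 breaks and C6-O5 breaks. No bond forms between atoms that start unbonded, while C4-C6 rises to a double bond and O5-C8 rises to a double bond. The step drawn here, read from left to right, is a [2+2] cycloreversion of a 4-alkylidene beta-lactone to two ketenes.

The reactant `O=[C:6]1[CH2:4]/[C:8](=C\c2ccoc2)[O:5]1` holds a four-membered ring. Going round it, O5 is bonded to C6, C6 to C4, C4 to C8, and C8 back to O5. C6 is the carbonyl carbon of the lactone: it carries a doubly bonded oxygen without a label, and its two single bonds go to O5 and C4. C4 is a methylene carbon, with two hydrogens as its sole groups. C8 is the alkylidene carbon: besides O5 and C4 it has a double bond to a carbon outside the ring. That outer carbon carries one hydrogen and a furan ring, joined through a furan carbon that is not bonded to the furan oxygen. O5 carries no group at all. The one substituent of any size at the reacting atoms therefore stands on C8, and the furan ring lies one carbon away from it.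

Cutting C4-C8 and C6-O5 divides the four-membered ring into two fragments of two atoms each, C6 with C4 and O5 with C8. One fragment is `[CH2:4]=[C:6]=O`, the unsubstituted ketene: C4 keeps its two hydrogens, C6 keeps its carbonyl oxygen, and C4-C6 is now drawn as a double bond. The other fragment is `[O:5]=[C:8]=Cc1ccoc1`, a ketene whose oxygen is O5 and whose central carbon is C8. The ring oxygen of the lactone thus ends up as the ketene oxygen of the substituted product. The outer carbon stays doubly bonded to C8 and still carries its hydrogen and the furan ring, and the furan ring is drawn unchanged on both sides of the arrow.

Counted from the minimum at the reactant end of the path, the energies are electronic, at B3LYP-D3(BJ)/def2-SVP in the gas phase; how far a bond has come is measured by the share made of its change in Wiberg bond order from end to end of the path. This step's barrier is 49.2 kcal/mol and its reaction energy +24.4 kcal/mol. The saddle point has C4-C8 at 1.67 Å (bond order 0.70) and C6-O5 at 2.43 Å (bond order 0.14). There the two breaking bonds have come 58% of their way on the mean; in its class, 53 steps computed alike, the median is 57% and eight of ten lie between 54% and 62%: this step lies inside that span. Of these steps the half with a reaction energy of +24.5 kcal/mol or under has its saddle points at a median of 60%, the other half at 56%: in this class the bonds have come further at the saddle points of the less uphill steps; this step is of the less uphill half. Over 154 classes computed alike the classes' saddle points lie at a median of 26% in the most downhill third of the classes, by their median reaction energies (-108.0 kcal/mol to -35.0 kcal/mol), of 39% in the middle third and of 51% in the third at the uphill end (-10.0 kcal/mol to +38.3 kcal/mol); this step's class, at +24.5 kcal/mol, stands in the last third; for related steps textbooks know this direction, the more downhill the earlier the saddle point, as the Hammond postulate; inside this step's own class, as said, the halves do not show it. In 0 of every 100 steps of this step's class the bond that stands in C4-C8's place is further along at the saddle point than the one in C6-O5's, in 98 the other way round; in 2 the two are level or no call can be made; in this step C6-O5 is the further along. Within 5 points of the median of this step's class: there lie eight of ten or more of its steps, and so much a next step of the class has to allow for.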